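Look at the drawing of `C[n:1]1[n:2][n:9][c:4](C(F)(F)F)[n:5]1` and start with the substituents. You have a five-membered ring with four nitrogens and one carbon. The methyl group sits on N1 and the trifluoromethyl group sits on C4. N5 stands between these two substituted atoms, bonded to both of them. On the other side of the ring you find N2 and N9, which carry no group at all. N2 is bonded to N1, N9 is bonded to C4, and N2 and N9 are bonded to each other. Keep that pair in mind.

As drawn, from left to right, this step is a loss of dinitrogen from a 2,5-disubstituted tetrazole to a nitrile imine.

What has to happen to the bonds? You can read it off the two sides of the arrow. Two ring bonds break, C4-N9 and N1-N2. N2 and N9 leave as `N#N`, drawn with a triple bond between them. The remaining three atoms, N1, N5 and C4, make up `C[N-:1][N+:5]#[C:4]C(F)(F)F`, where C4-N5 is drawn as a triple bond, N5 carries a formal positive charge and N1 carries a formal negative charge. The methyl group stays on N1 and the trifluoromethyl group stays on C4.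

Now suppose you had only this drawing. What would you expect from it? The forecaster reasoned that the ring would have to be broken up before the triple bond of dinitrogen repaid the cost. It expected no help from the trifluoromethyl group in lowering the barrier. Which bond should give way to start with? The forecaster expected C4-N9 to lengthen ahead of N1-N2. It reasoned that the electron-poor carbon C4 would be the atom most willing to release N9 as N2-N9 gained multiple character. N1-N2 was expected to give way later and finally release dinitrogen. The forecaster concluded that the transition state would be central, since both bonds would still be partly engaged there. It expected one continuous stage through a single transition state, with no intermediate along the way.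

Before you follow the path, fix the terms: the level is B3LYP-D3(BJ)/def2-SVP in the gas phase and the energies are given in electronic energy, unless something else is named; a barrier is counted from the minimum at the reactant end of the path. For the bonds, the bond orders are of Wiberg's kind, in the IAO basis.

Let us walk along the path from the reactant end. The two bonds to watch are C4-N9 and N1-N2, the two that break. Stop at a point on the climb and see where the atoms stand. At 25% of the stretch of the path in which the bonds change the electronic energy at B3LYP-D3(BJ)/def2-SVP in the gas phase is 29.1 kcal/mol above the minimum at the reactant end of the path, with C4-N9 at 1.38 Å (bond order 1.18), N1-N2 at 1.87 Å (0.69).

Next question: do these two bonds change together or one after the other? Each bond has its own marker on the path. N1-N2 is half changed at 28% of the stretch of the path in which the bonds change, and C4-N9 is half changed at 58% of that stretch. The blind forecast that C4-N9 would change before N1-N2 along the path does not hold: along the path C4-N9 lags behind N1-N2.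

And the overall form of the change? The forecast that the path would run in one stage holds: along the path the bonds change in one stage.

Where does the transition state stand, and how high is it? The transition state comes at 64% of the stretch of the path in which the bonds change. On its position, the blind forecast that the transition state would be central does not hold: judged by how far the bond changes have come, the transition state is late. The climb up to that saddle point comes to a barrier of 45.1 kcal/mol in electronic energy above the minimum at the reactant end of the path at B3LYP-D3(BJ)/def2-SVP in the gas phase. Right beside it stands a barrier of 52.6 kcal/mol in electronic energy above the minimum at the reactant end of the path at ωB97M-V/def2-TZVP//B3LYP-D3(BJ)/def2-SVP in the gas phase. As for the height, the blind forecast of 41.0 kcal/mol for the barrier in electronic energy above the minimum at the reactant end of the path at B3LYP-D3(BJ)/def2-SVP in the gas phase lies 4.1 kcal/mol under the calculated value.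

What do the two bonds look like on the other side of the saddle point? At 74% of the stretch of the path in which the bonds change the electronic energy at B3LYP-D3(BJ)/def2-SVP in the gas phase is 42.9 kcal/mol above the minimum at the reactant end of the path, with C4-N9 at 1.98 Å (bond order 0.30), N1-N2 at 2.35 Å (0.17). The point at 74% of that stretch is not the path's end: its energy stands 19.2 kcal/mol above the minimum at the product end of the path. The calculation gives a reaction energy of 23.7 kcal/mol in electronic energy between the minima at the two ends of the path at B3LYP-D3(BJ)/def2-SVP in the gas phase.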